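Question: how do the azide `N#CC[N:5]=[N+:2]=[N-:1]` and the alkene `COC(OC)/[CH:9]=[CH:4]/C` become `COC(OC)[C@H:9]1[N:5](CC#N)[N:2]=[N:1][C@@H:4]1C`, and how high is the barrier on the way?

Two bonds have to be made, N5-C9 and N1-C4. Nothing is drawn as broken outright, but C9-C4 drops to a single bond, and N5-N2 drops to a single bond as well. The step drawn here, read from left to right, is a 1,3-dipolar cycloaddition of an azide to an alkene.

Read the labels off the structures. N1 is the terminal nitrogen of the azide, N5 is the nitrogen at its other end and carries the cyanomethyl group, and N2 stands between them. In the azide as drawn, N2 has the positive formal charge and N1 the negative one; the product as drawn has no formal charge. On the alkene, C9 carries the dimethoxymethyl group and C4 the methyl group, and each of these two carbons also has one hydrogen. The product has a ring of five atoms. Going round it from N5, the atoms run N2, N1, C4, C9 and back to N5. So the two ends of the azide, N5 and N1, each gain a carbon, and C9 and C4, the two carbons of the alkene double bond, stay joined to each other in the ring.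

The answer needs energies and bond orders from here on. Throughout, energies are given in electronic energy at B3LYP-D3(BJ)/def2-SVP in the gas phase and a barrier is counted from the complex of the two partners, unless something else is named. Likewise, by bond order is meant the Wiberg bond order in the IAO basis, by charge the IAO charge.

Follow the path from the reactant end with two pairs of atoms in view: N5 with C9, and N1 with C4. Once 25% of the stretch of the path in which the bonds change lies behind, the electronic energy at B3LYP-D3(BJ)/def2-SVP in the gas phase has come to 14.6 kcal/mol above the complex of the two partners; N5-C9 measures 2.35 Å (bond order 0.14), N1-C4 measures 2.33 Å (0.17).

How high is the top of the path? The calculation finds a barrier that comes to 17.0 kcal/mol in electronic energy above the complex of the two partners at B3LYP-D3(BJ)/def2-SVP in the gas phase. Beside it stands a barrier that comes to 22.4 kcal/mol in electronic energy above the complex of the two partners at ωB97M-V/def2-TZVP//B3LYP-D3(BJ)/def2-SVP in the gas phase.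

Where on the stretch does that top stand? The transition state lies at 43% of the stretch of the path in which the bonds change.

How far have the forming bonds come at that point? The two forming bonds have made 34% of their change in bond order at the transition state, on average: by that measure (under 40% early, over 60% late) it is early; where it lies on the way, in per cent of the stretch, is another measure. The path has a single stage.

What do N5-C9 and N1-C4 look like towards the close of that stretch? Once 98% of the stretch of the path in which the bonds change lies behind, the electronic energy at B3LYP-D3(BJ)/def2-SVP in the gas phase has come to 14.2 kcal/mol below the complex of the two partners; N5-C9 measures 1.63 Å (bond order 0.88), N1-C4 measures 1.54 Å (0.94). At 98% of that stretch the path is not yet at its end: the energy there lies 11.1 kcal/mol above the minimum at the product end of the path. The step carries a reaction energy of -25.3 kcal/mol in electronic energy between the minima at the two ends of the path at B3LYP-D3(BJ)/def2-SVP in the gas phase.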